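The forecaster could see the structures, the bonds that change, the level and the medium; it could see no number of the calculation. What can a reader take from the drawing alone? The reaction as drawn is `c1cc(-c2ccncc2)c[c:8]([N+:6]#[C-:1])c1>>c1cc(-c2ccncc2)c[c:8]([C:1]#[N:6])c1`.

The step drawn here, read from left to right, is a rearrangement of an isocyanide to a nitrile.

On the left side, C8 of the benzene ring carries N6, and N6 carries the terminal atom C1. On the right side, C8 carries C1, and N6 is the terminal atom. The bond C8-N6 breaks and the bond C8-C1 forms. A second ring stands meta to C8.

The drawing gives no heights and no distances, so what could be reasoned from it? The forecaster pictured the aryl carbon sliding sideways over the carbon-nitrogen unit through a triangular arrangement. It reasoned that C8 would be partly bonded to both C1 and N6 at once. The forecaster expected C8-C1 to be stretched well beyond a normal carbon-carbon single bond, and it expected C8-N6 to be similarly elongated. The forecaster reasoned that the breaking and forming bonds would be of similar strength, and that the migrating group would have to cross the midpoint of the triple bond. The forecaster concluded that the transition state would be central. The aryl ring should stabilize the bridged geometry somewhat through its pi system, so the barrier should be a little lower than with a simple alkyl group. The second ring should have only a marginal effect. The forecaster inferred a value for the barrier from these two points.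

Each of these claims needs its own test. Is there a saddle point linking the two sides at all? The optimised structure has a single imaginary frequency of 396i cm-1, and the path has a single stage. How is the motion shared between the two bonds? C8-C1 makes up 21% of the stretching of the two forming and breaking bonds in the imaginary mode, and C8-N6 makes up 79% of the stretching of the two forming and breaking bonds in the imaginary mode.

The distances can now be asked for, one bond at a time. The path starts from a C8-N6 distance of 1.38 Å at the reactant end of the path. The saddle point has a C8-N6 distance of 1.78 Å at the transition state. The forecast of 1.80 Å for C8-N6 is 0.02 Å longer than the calculated value and counts as a hit.

The bond that forms needs the same check. The path ends with a C8-C1 distance of 1.44 Å at the product end of the path. The saddle point has a C8-C1 distance of 1.64 Å at the transition state. The forecast of 1.88 Å for C8-C1 is 0.24 Å longer than the calculated value.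

Distances alone leave the bonding open, and a measure for it is needed. The charges are IAO charges and the bond orders are of Wiberg's kind, in the IAO basis, at B3LYP-D3(BJ)/def2-SVP. The saddle point has a C8-C1 bond order of 0.68 at the transition state and a C8-N6 bond order of 0.45. How far is that along the way? C8-C1 stands at 62% of its change in bond order, and C8-N6 stands at 59% of its change in bond order. The two forming and breaking bonds have made 60% of their change in bond order on average. The blind forecast that the transition state would be central does not hold: the saddle point is late.

What of the charge on the three reacting atoms? The path runs from a charge of 0.09 e on C8 at the reactant end of the path to a charge of 0.10 e on C8 at the transition state. It also runs from a charge of -0.10 e on N6 at the reactant end of the path to a charge of -0.17 e on N6 at the transition state. The third atom goes from a charge of -0.07 e on C1 at the reactant end of the path to a charge of -0.06 e on C1 at the transition state.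

Energies remain, and they need a convention. The level is ωB97M-V/def2-TZVP//B3LYP-D3(BJ)/def2-SVP in the gas phase and the energies are given in electronic energy, unless something else is named; a barrier is counted from the reactant at its lowest located minimum. The balance of the whole step is a reaction energy in electronic energy between the separate, relaxed molecules of the two sides at ωB97M-V/def2-TZVP//B3LYP-D3(BJ)/def2-SVP in the gas phase that comes to -19.6 kcal/mol. How high does the saddle point stand? The calculation gives a barrier of 37.2 kcal/mol in electronic energy above the reactant at its lowest located minimum at ωB97M-V/def2-TZVP//B3LYP-D3(BJ)/def2-SVP in the gas phase. The blind forecast of 36.0 kcal/mol for the barrier in electronic energy above the reactant at its lowest located minimum at ωB97M-V/def2-TZVP//B3LYP-D3(BJ)/def2-SVP in the gas phase lies 1.2 kcal/mol under the calculated value and counts as a hit.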